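In `CC(=O)Oc1ccc(-[c:3]2[n:9][s:6][c:7](=O)[o:2]2)cc1>>CC(=O)Oc1ccc([C:3]#[N+:9][S-:6])cc1.O=[C:7]=[O:2]`, two bonds have to break, C3-O2 and S6-C7, and no new bond forms as drawn; C3-N9 and C7-O2 stay in place and change their order.

As drawn, from left to right, this step is a loss of carbon dioxide from a 1,3,4-oxathiazol-2-one to a nitrile sulfide.

What does the ring of the reactant hold? It has five atoms: C3, N9, S6, C7 and O2 in that sequence, with O2 closing back onto C3. Every atom of this ring is a heavy atom, and the drawn reactant carries no formal charge.

What sits at each ring atom? C7 carries an exocyclic carbonyl oxygen, so it is bonded to S6, to O2 and to that oxygen. C3 carries a benzene ring, so it is bonded to N9, to O2 and to one aromatic carbon. N9 and S6 carry no substituent, and each is bonded to its two ring neighbours alone.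

What lies beyond the ring? The benzene ring has a second substituent para to C3: an oxygen that links the ring to the carbonyl carbon of an acetate ester group, whose other end is a methyl group. None of the bonds of the benzene ring or the ester group stands among those that change.

What do the two breaks leave? The ring opens at two places and gives two molecules. In one, C7-O2 rises to a double bond, and C7 bears two double bonds, to O2 and to the former carbonyl oxygen, as the carbon of carbon dioxide. In the other, C3-N9 is a triple bond and C3 bears the benzene ring as its second neighbour; N9 has a formal positive charge, and S6, now a terminal atom bonded to N9 alone, has a formal negative charge.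

B3LYP-D3(BJ)/def2-SVP for energies, geometries and harmonic frequencies alike, an ideal gas at 298.15 K and 1 atm; in this class one molecule passes through the saddle point, and barriers count from the reactant at its lowest located minimum.

A Gibbs free energy of activation adds to the electronic barrier the changes in zero-point energy, thermal enthalpy and, times minus the temperature, entropy.

In electronic energy 33.7 kcal/mol, in free energy 30.1 kcal/mol: this reaction's correction comes to -3.6 kcal/mol.

One molecule keeps its translation and nearly all its rotation: the entropy term alone comes to -2.0 kcal/mol.

Over 197 counted reactions of the class: a median of -3.4 kcal/mol, -4.0 kcal/mol to -2.9 kcal/mol for four in five; here it lies inside that range.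

Taking 3.4 kcal/mol off the electronic barrier of each of these reactions gave the one in free energy to within 0.6 kcal/mol in at least four cases in five: the margin to keep.

What the median correction gives here, 30.3 kcal/mol, misses the computed 30.1 kcal/mol by 0.2 kcal/mol: inside the margin. On the same geometries the more reliable ωB97M-V/def2-TZVP gives this step an electronic barrier of 41.2 kcal/mol.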